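`CC(C)[C:1]#[N+:5][O-:7].CCO[C:3]#[CH:8]`

What does exchanging one group on the alkyne do to the barrier and the transition state of its addition to a nitrile oxide?

The single change is the group on C3: an ethoxy group, joined through its oxygen, in one member and a trifluoromethyl group, joined through its carbon, in the other. The ethoxy member is drawn as `CC(C)[C:1]#[N+:5][O-:7].CCO[C:3]#[CH:8]>>CCO[c:3]1[c:1](C(C)C)[n:5][o:7][cH:8]1`, and the trifluoromethyl member as `CC(C)[C:1]#[N+:5][O-:7].FC(F)(F)[C:3]#[CH:8]>>CC(C)[c:1]1[n:5][o:7][cH:8][c:3]1C(F)(F)F`. C1 is the carbon of the nitrile oxide that bears the isopropyl group, O7 is its oxygen, and C3 and C8 are the two alkyne carbons, with hydrogen on C8. In both members C1-C3 forms and O7-C8 forms, closing the five-membered ring of the product. The varied group therefore stands directly on an atom that gains a bond.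

How high is the barrier in each member? Does the group reach C1-C3 alone, or O7-C8 at the other end of the alkyne as well? What charge sits on C3 and on C8?

For the energies, unless something else is named, an energy here is an electronic energy at ωB97M-V/def2-TZVP on geometries from B3LYP-D3(BJ)/def2-SVP in the gas phase and a barrier is counted from the separated molecules. In the calculation, from the trifluoromethyl member to the ethoxy member the barrier in electronic energy above the separated molecules at ωB97M-V/def2-TZVP//B3LYP-D3(BJ)/def2-SVP in the gas phase goes up by 5.3 kcal/mol, from 9.5 kcal/mol to 14.8 kcal/mol. For the same two structures, the barrier in electronic energy above the separated molecules at B3LYP-D3(BJ)/def2-SVP in the gas phase for the ethoxy member, 10.0 kcal/mol, is higher than that for the trifluoromethyl member, 4.7 kcal/mol.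

Now the transition states. Charges are IAO charges and bond orders are Wiberg bond orders in the IAO basis, at B3LYP-D3(BJ)/def2-SVP. Where on the path do they stand? The transition state is early in both members.

Which of the two new bonds has come further in the trifluoromethyl member? At the transition state of the trifluoromethyl member, C1-C3 and O7-C8 are about equally far along. How evenly do the bonds change in each member? Side by side, the synchronicity at the transition state of the trifluoromethyl member, 0.98, is larger than that at the transition state of the ethoxy member, 0.88.

The nitrile oxide end, with C1 and O7, comes next. The two members are about the same in the mean share of their change in bond order that the two forming bonds have made, the charge on C1 and the charge on O7, all at the transition state.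

Where does each member end? As computed, the reaction energy in electronic energy between the separate, relaxed molecules of the two sides at ωB97M-V/def2-TZVP//B3LYP-D3(BJ)/def2-SVP in the gas phase for the ethoxy member, -87.3 kcal/mol, is higher than that for the trifluoromethyl member, -89.6 kcal/mol.

That leaves the two alkyne carbons, beginning with C3, which bears the group. In the optimised structures, the charge on C3 at the transition state of the ethoxy member, 0.11 e, is more positive than that at the transition state of the trifluoromethyl member, -0.15 e. At the carbon that bears the hydrogen, the charge on C8 at the transition state of the trifluoromethyl member, -0.11 e, is more positive than that at the transition state of the ethoxy member, -0.29 e.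

Does the charge on C8 go along with the barrier here?

In this pair the lower barrier in electronic energy above the separated molecules at ωB97M-V/def2-TZVP//B3LYP-D3(BJ)/def2-SVP in the gas phase goes with the less negative charge on C8 at the transition state.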